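In `CC(C)(C)C[C@:3]1([Br:6])[N:9]=[N:7]1`, C3 carries a bromine atom, Br6, and a methylene group that bears a tert-butyl group; its remaining two bonds run to N7 and N9. The step is `CC(C)(C)C[C@:3]1([Br:6])[N:9]=[N:7]1>>CC(C)(C)C[C:3][Br:6].[N:9]#[N:7]`. As drawn, from left to right, this step is a loss of dinitrogen from a diazirine to a carbene. The reactant holds a three-membered ring of C3, N7 and N9, with a double bond between the two nitrogens, and neither nitrogen bears any further group. Two bonds break: C3-N9 and C3-N7. The departing pair N9 and N7 appears as `N#N`, drawn with a triple bond between them and no other partner. The carbon fragment is `CC(C)(C)C[C:3][Br:6]`, in which C3 is bonded to two atoms, Br6 and the methylene carbon, and carries no formal charge. Every barrier here is an electronic energy at B3LYP-D3(BJ)/def2-SVP; a solvent model enters by single points alone, on the geometries optimised in the gas phase; each barrier stands above the reactant at its lowest located minimum. This step's barrier is 34.9 kcal/mol in a conductor-like polarizable continuum model of acetonitrile and 35.7 kcal/mol in the SMD (solvation model based on density) continuum model of acetonitrile: a change of +0.8 kcal/mol. Among the steps counted for the class, 105 in all, the median of the shifts is +0.6 kcal/mol, and +0.1 kcal/mol to +1.0 kcal/mol is the span of eight in ten; this step is one of the counted; it lies within that span. When a further step of the class is taken up, the barrier in the SMD model of acetonitrile is estimated as the one in the conductor-like model of acetonitrile plus 0.6 kcal/mol, in most cases within 0.5 kcal/mol, the span's greatest distance from the median; the margin takes up the spread of the shift: how near a continuum model comes to a real solvent is another matter; more than half of the median shift is margin here (0.5 kcal/mol of 0.6 kcal/mol): the direction carries to a further step, the size much less so. This step's barrier by the rule is 34.9 kcal/mol plus 0.6 kcal/mol, which is 35.5 kcal/mol; in the SMD model of acetonitrile the calculation finds 35.7 kcal/mol, and that leaves 0.2 kcal/mol, inside the margin; had nothing been added, 0.8 kcal/mol would lie between the two.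

How often such an estimate holds was counted on some computed cases of the class; for further cases it may hold less often.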